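`CCO[c:1]1nc[cH:9][n:3][n:6]1.c1cc(C[C:4]#[CH:8])co1`

Two bonds have to be made here, C1-C4 and C9-C8, and two have to be broken, C1-N6 and N3-C9. You can find all four in the reaction as drawn: `CCO[c:1]1nc[cH:9][n:3][n:6]1.c1cc(C[C:4]#[CH:8])co1>>CCO[c:1]1nc[cH:9][cH:8][c:4]1Cc1ccoc1.[N:3]#[N:6]`.

Take the left-hand partner. It is a ring of six atoms, three nitrogens and three carbons, and an ethoxy group hangs on one of the carbons. Now read the labels in it. C1 carries the ethoxy group and is bonded to N6. C9 carries a hydrogen and is bonded to N3. N3 and N6 are neighbours, and they leave as dinitrogen. Now the alkyne. C4 carries a methylene group that links it to the furan ring, and C8 carries the terminal hydrogen. C4 and C8 stay bonded to each other, and you find them again in the new ring of the product, between C1 and C9. Count around that ring in the product: C1, C4, C8, C9, then the untouched carbon and nitrogen. The ethoxy group and the methylene link to the furan ring take part in none of the four changes.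

The step drawn here, read from left to right, is a Diels-Alder reaction of a triazine or pyridazine with an alkyne in which dinitrogen leaves in the same kinetic step. From the saddle point the path followed at this level leads down to the aromatic ring and dinitrogen and passes the bicyclic adduct's geometry without stopping at a minimum.

Now you want numbers. For those, unless the sentence names something else, read every energy as electronic energy at B3LYP-D3(BJ)/def2-SVP in the gas phase and every barrier as measured from the complex of the two partners. The bond orders are of Wiberg's kind, in the IAO basis.

Look at the pairs C1 and C4, C9 and C8, and at the ring bonds C1-N6 and N3-C9: the point at 1% of the stretch of the path in which the bonds change has an electronic energy at B3LYP-D3(BJ)/def2-SVP in the gas phase of 19.0 kcal/mol above the complex of the two partners, with 2.59 Å for C1-C4 (bond order 0.07), 2.34 Å for C9-C8 (0.12), 1.36 Å for C1-N6 (1.30), 1.35 Å for N3-C9 (1.39).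

Where does the transition state lie? The transition state comes at 18% of the stretch of the path in which the bonds change. And how high does that saddle point stand? In the calculation it amounts to a 28.3 kcal/mol barrier at B3LYP-D3(BJ)/def2-SVP in the gas phase, in electronic energy, above the complex of the two partners, with a 30.8 kcal/mol barrier at ωB97M-V/def2-TZVP//B3LYP-D3(BJ)/def2-SVP in the gas phase, in electronic energy, above the complex of the two partners beside it.

How far have the four bonds moved by that saddle point? At the transition state the four forming and breaking bonds stand, on average, at 20% of their change in bond order; under 40% counts as early and over 60% as late, so it is early; the per cent of the stretch measures something else, the place on the way. Which has come further there, C9-C8 or C1-N6? C9-C8 is further along than C1-N6 at the transition state.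

Do the bonds change together or one after the other? Along the path C1-N6 lags behind C9-C8, and along the path N3-C9 lags behind C1-C4. Along the path C1-N6 lags behind C1-C4, and along the path C9-C8 changes before N3-C9. Taking the two ring bonds that break, along the path N3-C9 and C1-N6 change together. The path runs in two stages through a single transition state, with no minimum between them.

How far along does each bond make half of its change? C9-C8 has made half of its change by 27% of the stretch of the path in which the bonds change, and C1-C4 has made half of its change by 37% of that stretch. For the bonds that break, C1-N6 has made half of its change by 66% of that stretch, and N3-C9 has made half of its change by 65% of that stretch.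

Now read C1-C4, C9-C8, C1-N6 and N3-C9 once more: the point at 98% of the stretch of the path in which the bonds change has an electronic energy at B3LYP-D3(BJ)/def2-SVP in the gas phase of 56.2 kcal/mol below the complex of the two partners, with 1.43 Å for C1-C4 (bond order 1.21), 1.41 Å for C9-C8 (1.34), 2.21 Å for C1-N6 (0.11), 2.28 Å for N3-C9 (0.10). The point at 98% of that stretch is not the path's end: its energy stands 37.4 kcal/mol above the minimum at the product end of the path. The calculation gives a -93.6 kcal/mol reaction energy at B3LYP-D3(BJ)/def2-SVP in the gas phase, in electronic energy, between the minima at the two ends of the path.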